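`C[C:4]1(C)[O:8][CH:7]=[C:6]1C(=O)C(F)(F)F>>C[C:4](C)=[C:6](C(=O)C(F)(F)F)[CH:7]=[O:8]`

`COC(=O)[C:6]1=[CH:7][O:8][C:4]1(C)C>>COC(=O)[C:6]([CH:7]=[O:8])=[C:4](C)C`

Taken from left to right as drawn, the one reaction is a four-electron ring opening of a 2H-oxete and so is the other.

The same four ring atoms carry the change in both reactions: C4, C6, C7 and O8. On the left-hand side of the trifluoroacetyl member, and likewise of the methoxycarbonyl member, stands a four-membered ring closed through O8, with two methyl groups on C4 and a ring double bond between C6 and C7. On the right-hand side of each, the ring is open and C7 is an aldehyde carbon. Reading the two sides against each other, O8-C4 breaks. No new pair of atoms becomes bonded: C6-C4 rises to a double bond, O8-C7 rises to a double bond, and C7-C6 drops to a single bond. The one thing changed from member to member is the group on C6: a trifluoroacetyl group in the trifluoroacetyl member, a methoxycarbonyl group in the methoxycarbonyl member. C6 is itself one of the atoms whose bonds change, so on the left-hand side the group sits directly on a reacting atom, and on the right-hand side it is still on C6, now the atom between C4 and C7.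

Neither the kind of energy nor the medium changes: each number is an electronic reaction energy in the gas phase; at neither level is a structure relaxed again: reactants and products stand as optimised at B3LYP-D3(BJ)/def2-SVP; lower means more negative or less positive, and a lower member is named only where the two differ by more than 1.0 kcal/mol; both reaction energies are defined alike: the difference between the reactant and the product, each at its lowest located minimum, with the left-hand side subtracted.

At M06-2X/def2-TZVP the trifluoroacetyl member shows a reaction energy of -11.0 kcal/mol, the methoxycarbonyl member one of -15.4 kcal/mol: a difference of 4.4 kcal/mol, and the methoxycarbonyl member lies lower.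

The trifluoroacetyl member's reaction energy at ωB97M-V/def2-TZVP amounts to -10.4 kcal/mol, the methoxycarbonyl member's to -14.8 kcal/mol: the methoxycarbonyl member is lower in reaction energy by 4.4 kcal/mol.

The methoxycarbonyl member's reaction energy less the trifluoroacetyl member's equals the energy of an exchange on paper, in which the methoxycarbonyl member's reaction runs forwards and the trifluoroacetyl member's backwards.

From M06-2X/def2-TZVP to ωB97M-V/def2-TZVP, +0.6 kcal/mol is the shift of the trifluoroacetyl member's reaction energy and +0.6 kcal/mol that of the methoxycarbonyl member's: the difference stays at -4.4 kcal/mol, the same to the tenth.

For this class the count runs over 368 pairs, which draw on 264 reactions: a pair's difference changes by a median of 0.4 kcal/mol, against 0.3 kcal/mol for a reaction energy alone, both as sizes; in eight pairs out of ten the change is 0.8 kcal/mol or less; ranking is possible at M06-2X/def2-TZVP for 296 pairs: at ωB97M-V/def2-TZVP the ranking comes out the same in 280, opposite in none, too close to call in 16; this pair was itself counted.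

On a further pair from this class, take the difference at ωB97M-V/def2-TZVP to be its value at M06-2X/def2-TZVP: within 0.8 kcal/mol of that value eight times out of ten; of the 296 ranked pairs the ranking survives in 280; single reaction energies are shifted no more than differences in this class: 0.3 kcal/mol against 0.4 kcal/mol in the median; agreement between the two settings is counted; the accuracy of either level is a separate matter.

The rule holds exactly here: the difference is the same to the tenth at both settings; at M06-2X/def2-TZVP as at ωB97M-V/def2-TZVP, the lower reaction energy belongs to the methoxycarbonyl member.

How often such an estimate holds was counted on some computed cases of the class; for further cases it may hold less often.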